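You have two molecules in front of you, so look at what sits on the reacting atoms: `C[CH:2]=[O:8].C[CH:9]([NH2:1])[CH2:6]N>>[H]/[N:1]=[CH:9]\C.C[CH:2]([OH:8])[CH2:6]N`. C2 is the carbonyl carbon of the aldehyde; it carries a methyl group and a hydrogen, and O8 is double-bonded to it. In the diamine, C9 carries a methyl group, a hydrogen and the amino group of N1. Bonded to C9 is C6, a methylene carbon with another amino group on it. H1 is one of the two hydrogens on N1.

So what has to happen? Compare the two sides. C2-C6 forms and O8-H1 forms, while C6-C9 breaks and H1-N1 breaks. C9-N1 rises to a double bond, and C2-O8 drops to a single bond. Out come an imine and an amino alcohol. At the saddle point the reacting atoms form a ring of six atoms: C2, O8, H1, N1, C9 and C6.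

That saddle point and the minima on both sides were optimised at B3LYP-D3(BJ)/def2-SVP in the gas phase. Every other level here is a single point on that set of geometries. Two questions are open for you. What does each level give for the barrier? And by how much does each differ from the level of the geometry?

Energies are given in electronic energy at B3LYP-D3(BJ)/def2-SVP in the gas phase, unless something else is named, and a barrier is counted from the separated molecules. For this saddle point, the calculation gives a barrier in electronic energy above the separated molecules at B3LYP-D3(BJ)/def2-SVP in the gas phase that comes to 59.5 kcal/mol. Now the single points, one level at a time. The first yields a barrier in electronic energy above the separated molecules at B3LYP/def2-SVP//B3LYP-D3(BJ)/def2-SVP in the gas phase that comes to 66.3 kcal/mol. Next in line stands a barrier in electronic energy above the separated molecules at M06-2X/def2-TZVP//B3LYP-D3(BJ)/def2-SVP in the gas phase that comes to 68.1 kcal/mol. The last single point brings a barrier in electronic energy above the separated molecules at ωB97M-V/def2-TZVP//B3LYP-D3(BJ)/def2-SVP in the gas phase that comes to 69.6 kcal/mol.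

What about the two ends of the step, with the molecules of each side taken apart? Here you start from a reaction energy in electronic energy between the separate, relaxed molecules of the two sides at B3LYP-D3(BJ)/def2-SVP in the gas phase that comes to 4.8 kcal/mol. The single points, in the same order, begin with a reaction energy in electronic energy between the separate, relaxed molecules of the two sides at B3LYP/def2-SVP//B3LYP-D3(BJ)/def2-SVP in the gas phase that comes to 4.5 kcal/mol. Then comes a reaction energy in electronic energy between the separate, relaxed molecules of the two sides at M06-2X/def2-TZVP//B3LYP-D3(BJ)/def2-SVP in the gas phase that comes to 3.4 kcal/mol. The last of them is a reaction energy in electronic energy between the separate, relaxed molecules of the two sides at ωB97M-V/def2-TZVP//B3LYP-D3(BJ)/def2-SVP in the gas phase that comes to 4.3 kcal/mol.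

How large is each difference from the level of the geometry? Take the barriers again, in the same order. Going from B3LYP-D3(BJ)/def2-SVP to B3LYP/def2-SVP//B3LYP-D3(BJ)/def2-SVP, in electronic energy in the gas phase, raises the barrier, counted from the separated molecules, by 6.8 kcal/mol. Turning to the next single point, going from B3LYP-D3(BJ)/def2-SVP to M06-2X/def2-TZVP//B3LYP-D3(BJ)/def2-SVP, in electronic energy in the gas phase, raises the barrier, counted from the separated molecules, by 8.6 kcal/mol. And for the last one, going from B3LYP-D3(BJ)/def2-SVP to ωB97M-V/def2-TZVP//B3LYP-D3(BJ)/def2-SVP, in electronic energy in the gas phase, raises the barrier, counted from the separated molecules, by 10.1 kcal/mol.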